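Notes to self on the addition of `N[O:9][N:3]=O` across the double bond of `[CH2:7]=[CH:1]C`, giving `C[CH:1]([CH2:7][O:9]N)[N:3]=O`. Start with what the drawings show. In propene, C1 is the inner alkene carbon and carries the methyl group; C7 is the terminal methylene end. In the other partner, N3 is doubly bonded to an oxygen and singly bonded to O9, and O9 carries the amino group. In the product, N3 sits on C1 with its own double bond to oxygen still drawn, and O9 sits on C7 with the amino group still attached. Bookkeeping: C1-N3 forms, C7-O9 forms, O9-N3 breaks, and C1-C7 drops to a single bond. The reacting atoms C1, C7, O9 and N3 make up a ring of four atoms at the transition state. Labelled version for reference: `C[CH:1]=[CH2:7].N[O:9][N:3]=O>>C[CH:1]([N:3]=O)[CH2:7][O:9]N`.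

What would one expect from the structures alone? The forecaster pictured the alkene attacking N3 as an electrophilic centre, with the aminooxy group expected to act as a leaving group. It reasoned that the O9-N3 single bond is weak, so that bond should stretch before the alkene commits to C1-N3. The forecaster thought a four-centre addition would be unfavourable, so it expected the cleavage and the carbon-nitrogen bond to make up the saddle point. The C7-O9 closure should then come afterwards, which would give a path in two stages over one saddle. The forecaster judged that the transition state should be central. For the barrier, the forecaster argued that charge separation with nothing around to support it and the loss of the alkene pi bond should push the cost up, while the weak bond and the methyl-bearing carbon should temper it.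

Now along the computed path. Conventions, said once: what follows is electronic energy at B3LYP-D3(BJ)/def2-SVP in the gas phase wherever nothing else is named, with each barrier counted from the complex of the two partners; bond orders are Wiberg bond orders in the IAO basis.

The place to look on the reactant side is the four-atom ring, with the three distances around it: at 26% of the stretch of the path in which the bonds change the electronic energy at B3LYP-D3(BJ)/def2-SVP in the gas phase is 23.1 kcal/mol above the complex of the two partners, with C1-N3 at 2.34 Å (bond order 0.10), C7-O9 at 2.45 Å (0.02), O9-N3 at 1.80 Å (0.63).

Next thing to check is the top of the profile, with the same three bonds. There, at 53% of that stretch the energy is 37.5 kcal/mol, with C1-N3 at 2.07 Å (bond order 0.39), C7-O9 at 2.07 Å (0.32), O9-N3 at 2.01 Å (0.43). On the location of the saddle, the blind forecast that the transition state would be central holds: judged by how far the bond changes have come, the transition state is central.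

How high is the climb? From the path's own level comes a 37.5 kcal/mol barrier in electronic energy above the complex of the two partners at B3LYP-D3(BJ)/def2-SVP in the gas phase. Single points on the same geometries yield a 49.2 kcal/mol barrier in electronic energy above the complex of the two partners at ωB97M-V/def2-TZVP//B3LYP-D3(BJ)/def2-SVP in the gas phase. Concerning the height, the blind forecast of 36.0 kcal/mol for the barrier in electronic energy above the complex of the two partners at B3LYP-D3(BJ)/def2-SVP in the gas phase was 1.5 kcal/mol too low, which counts as a hit.

Do the bonds go one after the other? O9-N3 is half changed at 44% of the stretch of the path in which the bonds change, and C1-N3 is half changed at 59% of that stretch. For the closure at the methylene end, C7-O9 is half changed at 61% of that stretch. As to the sequence, the blind forecast that O9-N3 would change before C1-N3 along the path has the numbers leaning in its favour: they put O9-N3 ahead, though not by enough on every measure for a firm call. The forecast that the path would run in two stages does not hold: along the path the bonds change in one stage.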